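`F[C:11]1=[CH:1][CH2:6][CH:8]=[CH:3][CH2:5]1>>F[c:11]1[cH:1][cH:6][cH:8][cH:3][cH:5]1.[H][H]`

`FC(F)[C:11]1=[CH:1][CH2:6][CH:8]=[CH:3][CH2:5]1>>FC(F)[c:11]1[cH:1][cH:6][cH:8][cH:3][cH:5]1.[H][H]`

The two reactions drawn here belong to one class: read from left to right, each is a loss of dihydrogen from a cyclohexa-1,4-diene to an arene.

In the fluoro member and the difluoromethyl member alike, the reacting core is one six-membered carbon ring. Double bonds are drawn between C1 and C11 and between C3 and C8. C5 and C6 stand opposite each other as ring methylene carbons, each with two hydrogens, one of them named: H5 on C5 and H6 on C6. One bond forms, H6-H5, and two bonds break, H6-C6 and C5-H5. The one group that changes stands on C11: a single fluorine atom in the fluoro member, a carbon bearing two fluorine atoms and one hydrogen in the difluoromethyl member. C11 holds no reacting hydrogen; it is bonded directly to C5, the carbon that gives up H5, and lies two ring bonds from C6. The products are dihydrogen, made of H6 and H5, and a benzene ring that still carries the group on C11.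

Which barrier is the lower is said only for gaps over 1.0 kcal/mol; each structure is the one optimised at B3LYP-D3(BJ)/def2-SVP, whatever the level of its energy; a barrier means, for both members, the height above the reactant at its lowest located minimum; the numbers compared are electronic energies in the gas phase.

At B3LYP/def2-SVP the barrier is 52.4 kcal/mol for the fluoro member and 50.4 kcal/mol for the difluoromethyl member: the difluoromethyl member has the lower one, by 2.0 kcal/mol.

At B3LYP-D3(BJ)/def2-SVP, the fluoro member has a barrier of 50.2 kcal/mol and the difluoromethyl member one of 48.1 kcal/mol; the gap is 2.1 kcal/mol, and the lower barrier is the difluoromethyl member's.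

Set against B3LYP/def2-SVP, B3LYP-D3(BJ)/def2-SVP moves the fluoro member's barrier by -2.2 kcal/mol and the difluoromethyl member's by -2.3 kcal/mol: the gap (the difluoromethyl member's barrier less the fluoro member's) goes from -2.0 kcal/mol to -2.1 kcal/mol and so moves by 0.1 kcal/mol.

Over 107 counted pairs, made of 71 reactions of this class, a single barrier moves by a median of 2.2 kcal/mol, the gap of a pair by a median of 0.1 kcal/mol, signs left aside; eight of ten gaps keep within 0.2 kcal/mol; among the 46 pairs with a called gap at B3LYP/def2-SVP the order is the same at B3LYP-D3(BJ)/def2-SVP for 43, the other way round for none and too close to call for 3; the count holds this pair too.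

Turning to a further pair of the class, the gap at B3LYP-D3(BJ)/def2-SVP is usually found within 0.2 kcal/mol of the gap at B3LYP/def2-SVP; the barriers themselves move at least twice as far: 2.2 kcal/mol in the median against 0.1 kcal/mol; these numbers leave aside how near either level comes to the truth.

Worked on this pair: a move of 0.1 kcal/mol, within the 0.2 kcal/mol that eight of ten keep; and the order stands: the lower barrier is the difluoromethyl member's at B3LYP/def2-SVP and at B3LYP-D3(BJ)/def2-SVP.

How often such an estimate holds was counted on some computed cases of the class; for further cases it may hold less often.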